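A: Take `C[S@:7](=O)[O:5][CH2:9][C:2](C1OCCO1)=[CH2:8]>>C[S@@:7](=O)([CH2:8][C:2](C1OCCO1)=[CH2:9])=[O:5]`: C8-S7 has to form and C9-O5 has to break.

B: What else changes in the drawing?

A: C2-C9 rises to a double bond and C8-C2 drops to a single bond. O5-S7 gains double-bond character. The methyl group and the other oxygen stay on S7, and the ring with its two oxygens stays on C2.

B: So the three carbons C8, C2 and C9 change their point of attachment from O5 to S7?

A: Yes. At the transition state the reacting atoms form a ring of five atoms: S7, O5, C9, C2 and C8.

A: The step drawn here, read from left to right, is a [2,3] rearrangement of an allyl sulfinate to an allyl sulfone.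

B: How high is the saddle point of that ring? From which starting point is the height counted? And how does the number move with level of theory and medium?

A: Those questions need a convention. Read every energy as electronic energy at ωB97M-V/def2-TZVP on geometries from B3LYP-D3(BJ)/def2-SVP in the gas phase unless the sentence names something else, and every barrier as measured from the reactant at its lowest located minimum.

B: Then what is the height by that convention?

A: The calculation gives the step a barrier of 35.7 kcal/mol in electronic energy above the reactant at its lowest located minimum at ωB97M-V/def2-TZVP//B3LYP-D3(BJ)/def2-SVP in the gas phase.

B: Is that the barrier, or one barrier among several? There is one molecule here and no partner, so where else can a count begin?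

A: The path has a minimum of its own at its reactant end. Counting from that point, the step has a barrier of 34.4 kcal/mol in electronic energy above the minimum at the reactant end of the path at ωB97M-V/def2-TZVP//B3LYP-D3(BJ)/def2-SVP in the gas phase.

B: Now keep the structures and change the method. What comes out?

A: Level after level on the same structures (the saddle point and the minima on both sides, from B3LYP-D3(BJ)/def2-SVP), the barrier in electronic energy above the reactant at its lowest located minimum in the gas phase reads 34.4 kcal/mol at B3LYP-D3(BJ)/def2-SVP, 40.7 kcal/mol at M06-2X/6-311+G(d,p), 36.7 kcal/mol at M06-2X/def2-TZVP, 35.2 kcal/mol at ωB97X-D/def2-TZVP and 35.7 kcal/mol at ωB97M-V/def2-TZVP.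

B: Take them one at a time against the level of the geometries.

A: Beginning with the first, with B3LYP-D3(BJ)/def2-SVP as the reference, M06-2X/6-311+G(d,p)//B3LYP-D3(BJ)/def2-SVP gives a barrier, counted from the reactant at its lowest located minimum, that is 6.3 kcal/mol higher, in electronic energy in the gas phase.

B: The next one?

A: With B3LYP-D3(BJ)/def2-SVP as the reference, M06-2X/def2-TZVP//B3LYP-D3(BJ)/def2-SVP gives a barrier, counted from the reactant at its lowest located minimum, that is 2.3 kcal/mol higher, in electronic energy in the gas phase.

B: And the third?

A: With B3LYP-D3(BJ)/def2-SVP as the reference, ωB97X-D/def2-TZVP//B3LYP-D3(BJ)/def2-SVP moves the barrier, counted from the reactant at its lowest located minimum, by no more than 0.8 kcal/mol, which counts as about the same, in electronic energy in the gas phase.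

B: Now put a continuum around the molecule. What happens with the polar solvent?

A: At B3LYP-D3(BJ)/def2-SVP, in electronic energy, a conductor-like polarizable continuum model of acetonitrile in place of the gas phase lowers the barrier, counted from the reactant at its lowest located minimum, by 3.1 kcal/mol. Beside it, at B3LYP-D3(BJ)/def2-SVP, in electronic energy, the SMD (solvation model based on density) continuum model of acetonitrile in place of the gas phase lowers the barrier, counted from the reactant at its lowest located minimum, by 2.4 kcal/mol.

B: And with the other solvent?

A: At B3LYP-D3(BJ)/def2-SVP, in electronic energy, a conductor-like polarizable continuum model of toluene in place of the gas phase lowers the barrier, counted from the reactant at its lowest located minimum, by 1.6 kcal/mol. Beside it, at B3LYP-D3(BJ)/def2-SVP, in electronic energy, the SMD (solvation model based on density) continuum model of toluene in place of the gas phase moves the barrier, counted from the reactant at its lowest located minimum, by 0.9 kcal/mol, which counts as about the same.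

B: That leaves the far side of the saddle point. Where does the step lead?

A: The step shows a 2.8 kcal/mol reaction energy in electronic energy between the minima at the two ends of the path at B3LYP-D3(BJ)/def2-SVP in the gas phase. The step shows a -12.7 kcal/mol reaction energy in electronic energy between the minima at the two ends of the path at ωB97M-V/def2-TZVP//B3LYP-D3(BJ)/def2-SVP in the gas phase.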